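Bonds to break in `CC(C)[C:4]1=[CH:8][CH2:9][C:2](=[O:6])[C@@H:3]1C>>CC(C)/[C:4]([CH:8]=[CH2:9])=[CH:3]\C.[C-:2]#[O+:6]`: C9-C2 and C3-C2, the two ring bonds at the carbonyl carbon C2. No new bond between separate atoms appears anywhere in the drawing. The rest is a reshuffling of bond orders: C9-C8 rises to a double bond, C4-C3 rises to a double bond, C8-C4 drops to a single bond, and C2-O6 rises to a triple bond. Reading the left side slowly: C2, C3, C4, C8 and C9 make a five-membered ring, with the isopropyl group on C4 and the methyl group on C3. Reading the right side: C2 and O6 leave as carbon monoxide, and the open chain runs C9, C8, C4, C3, with the isopropyl group still on C4 and the methyl group still on C3. The step drawn here, read from left to right, is a cheletropic loss of carbon monoxide from a cyclic ketone to a diene.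

The geometries come from one level only: the saddle point and the minima on both sides were optimised at B3LYP-D3(BJ)/def2-SVP. Every other level in these notes is a single point on those geometries. Two things to pin down for this one saddle point. How high does it stand above the ketone? And how far does that number differ from level to level?

One note for later reading: what follows is electronic energy at B3LYP-D3(BJ)/def2-SVP in the gas phase wherever nothing else is named, with each barrier counted from the reactant at its lowest located minimum.

Shifts come ahead of the barriers themselves in these notes. First single point: set against B3LYP-D3(BJ)/def2-SVP, PBE0-D3(BJ)/def2-SVP//B3LYP-D3(BJ)/def2-SVP raises the barrier, counted from the reactant at its lowest located minimum, by 6.9 kcal/mol, both in electronic energy in the gas phase. Second single point: set against B3LYP-D3(BJ)/def2-SVP, ωB97X-D/def2-TZVP//B3LYP-D3(BJ)/def2-SVP raises the barrier, counted from the reactant at its lowest located minimum, by 4.8 kcal/mol, both in electronic energy in the gas phase. Now the barriers themselves, in that same order, with the geometry's own level at the head. For the step from the ketone to the diene and carbon monoxide, on the geometries optimised at B3LYP-D3(BJ)/def2-SVP, the saddle point's and those of the minima on both sides, the barrier in electronic energy above the reactant at its lowest located minimum in the gas phase comes to 53.7 kcal/mol at B3LYP-D3(BJ)/def2-SVP, 60.6 kcal/mol at PBE0-D3(BJ)/def2-SVP and 58.5 kcal/mol at ωB97X-D/def2-TZVP.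

Now the two sides as separate molecules: the ketone `CC(C)C1=CCC(=O)[C@@H]1C` on the left, the diene `C=C/C(=C/C)C(C)C` and carbon monoxide `[C-]#[O+]` on the right. The calculation starts this list with a reaction energy of 33.0 kcal/mol in electronic energy between the separate, relaxed molecules of the two sides at B3LYP-D3(BJ)/def2-SVP in the gas phase. The first single point comes to a reaction energy of 43.3 kcal/mol in electronic energy between the separate, relaxed molecules of the two sides at PBE0-D3(BJ)/def2-SVP//B3LYP-D3(BJ)/def2-SVP in the gas phase. The second single point comes to a reaction energy of 31.7 kcal/mol in electronic energy between the separate, relaxed molecules of the two sides at ωB97X-D/def2-TZVP//B3LYP-D3(BJ)/def2-SVP in the gas phase.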